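Notes to self on a forecast-versus-calculation check. The forecaster could see the two drawn reactants, the drawn product, the list of bonds that change and the question asked; it could see no energy, no length and no bond order. The whole step is `COc1ccc(/[CH:1]=[N+:9](/C)[O-:7])cc1.C1[CH:2]=[CH:5]1>>COc1ccc([C@@H:1]2[N:9](C)[O:7][C@H:5]3C[C@@H:2]23)cc1`. For naming, partner A is `COc1ccc(/[CH:1]=[N+:9](/C)[O-:7])cc1`, which bears C1, O7 and N9, and partner B is `[CH:5]1=[CH:2]C1`, which bears C2 and C5. Read off the drawing: C1, N9 and O7 sit in a row in partner A, with a formal plus on N9 and a formal minus on O7, and C1 also carries the ring with the methoxy group. Partner B is a three-membered ring whose double bond is C2-C5. In the product C1-C2 is a new bond and O7-C5 is a new bond, so a five-membered ring is closed and shares an edge with the three-membered one. C1-N9 drops to a single bond and C2-C5 drops to a single bond.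

Now the reasoning from structures alone. The forecaster reasoned that the bent double bond of the small ring makes it a very reactive partner. It thought that the two alkene carbons are already shaped toward what the product asks of them, so that the reorganisation demanded should be small. The forecaster concluded that the barrier should be low. On the two new bonds, the forecaster argued that C1 is the more encumbered end of the three-atom unit, so the carbon-carbon contact should be the longer one at the saddle point. It pictured the oxygen as small and open, and expected it to come closer to its carbon. The forecaster also assumed that opening up the small ring would release much energy (it was mistaken about the opening: the ring stays closed, and strain is relieved as its double bond becomes single), so it expected a saddle point that lies early on the path, with both new bonds still long.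

On to the calculation, geometry to start with. The reacting atoms form a ring of five atoms at the saddle point, in the endo shape. The optimised saddle point has C1-C2 at 2.25 Å at the transition state. Concerning that contact, the forecast of 2.28 Å for C1-C2 was 0.03 Å too long, which counts as a hit. The other contact is found as O7-C5 at 2.12 Å. The forecast of 2.10 Å for O7-C5 was 0.02 Å too short, which counts as a hit. For reference, the finished bonds are C1-C2 at 1.53 Å at the product end of the path and O7-C5 at 1.40 Å.

Energies need a convention: the level is ωB97M-V/def2-TZVP//B3LYP-D3(BJ)/def2-SVP in the gas phase and the energies are given in electronic energy, unless something else is named; a barrier is counted from the separated molecules. Splitting the climb into its parts, the calculation charges 11.5 kcal/mol of electronic energy to distort partner A into its transition-state shape at B3LYP-D3(BJ)/def2-SVP in the gas phase. For the small ring it is 7.7 kcal/mol of electronic energy to distort partner B into its transition-state shape at B3LYP-D3(BJ)/def2-SVP in the gas phase. Against these stands an electronic interaction energy of -13.4 kcal/mol between the two distorted partners at the transition state at B3LYP-D3(BJ)/def2-SVP in the gas phase. At the geometry level itself one gets a barrier in electronic energy above the separated molecules at B3LYP-D3(BJ)/def2-SVP in the gas phase that comes to 5.7 kcal/mol. The single-point refinement yields a barrier in electronic energy above the separated molecules at ωB97M-V/def2-TZVP//B3LYP-D3(BJ)/def2-SVP in the gas phase that comes to 10.1 kcal/mol. As to the height, the blind forecast of 10.0 kcal/mol for the barrier in electronic energy above the separated molecules at ωB97M-V/def2-TZVP//B3LYP-D3(BJ)/def2-SVP in the gas phase was 0.1 kcal/mol too low, which counts as a hit. The step ends with a reaction energy in electronic energy between the separate, relaxed molecules of the two sides at ωB97M-V/def2-TZVP//B3LYP-D3(BJ)/def2-SVP in the gas phase that comes to -53.7 kcal/mol.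

Last question for these notes: how far along are the bonds at the saddle point? A word on definitions: the charges are IAO charges and the bond orders are of Wiberg's kind, in the IAO basis, at B3LYP-D3(BJ)/def2-SVP. For the two new bonds, the bond order of C1-C2 at the transition state, 0.31, and that of O7-C5, 0.32, are about the same. The old double bonds show a bond order of 1.34 for C1-N9 at the transition state and a bond order of 1.54 for C2-C5. In terms of progress, the two forming bonds have made 32% of their change in bond order on average. Where the saddle point sits on the path: the blind forecast that the transition state would be early holds: the saddle point is early.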